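The bonds to make and break can be read straight off the drawing: `O=C[CH2:3][C@H:7](C(F)(F)F)[O:8][CH:2]=[O:9]>>O=C/[CH:3]=[CH:7]/C(F)(F)F.[O:8]=[CH:2][OH:9]`. H3-O9 has to form, while H3-C3 and C7-O8 have to break. I like to walk around the starting material before I ask for any number. C3 is the carbon next to the aldehyde group, and it carries H3. C7 is its neighbour, carrying the trifluoromethyl group and O8. O8 belongs to the ester group, where it is joined to C2, and C2 carries O9 as its carbonyl oxygen. So the carbonyl oxygen O9 picks up H3 from C3, and O8 leaves C7. C3-C7 rises to a double bond. O8-C2 rises to a double bond as well, and C2-O9 drops to a single bond. What comes away is `O=CO`, and what stays behind is `O=C/C=C/C(F)(F)F`.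

As drawn, from left to right, this step is an ester pyrolysis (syn elimination of an acid from a carboxylic or carbonic ester).

At the saddle point the reacting atoms form a ring of six atoms. The shape there is s-cis: the non-reacting carbonyl group on C3 has its oxygen on the same side of its bond to C3 as the forming double bond C3-C7. The saddle point and the minima on both sides were optimised at B3LYP-D3(BJ)/def2-SVP, and every other level is a single point on those structures.

Two plain questions remain for anyone planning around this step. How high is the barrier, and what does the reaction energy come to? And how much do those answers differ from one level to the next?

Unless the sentence names something else, read every energy as electronic energy at B3LYP-D3(BJ)/def2-SVP in the gas phase and every barrier as measured from the reactant at its lowest located minimum.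

The calculation starts us off with a 40.6 kcal/mol barrier above the reactant at its lowest located minimum, in electronic energy at B3LYP-D3(BJ)/def2-SVP in the gas phase. For the reaction as a whole, this level has a reaction energy that comes to 18.9 kcal/mol between the separate, relaxed molecules of the two sides, in electronic energy at B3LYP-D3(BJ)/def2-SVP in the gas phase.

Now the single points, one level at a time. The first of them has a 40.9 kcal/mol barrier above the reactant at its lowest located minimum, in electronic energy at B3LYP/def2-SVP//B3LYP-D3(BJ)/def2-SVP in the gas phase. Its figure for the whole reaction is a reaction energy that comes to 14.2 kcal/mol between the separate, relaxed molecules of the two sides, in electronic energy at B3LYP/def2-SVP//B3LYP-D3(BJ)/def2-SVP in the gas phase. Set against B3LYP-D3(BJ)/def2-SVP, B3LYP/def2-SVP//B3LYP-D3(BJ)/def2-SVP moves the barrier, counted from the reactant at its lowest located minimum, by 0.3 kcal/mol: the two values count as about the same; both barriers are in electronic energy in the gas phase.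

The next name on the list keeps the basis set and changes the functional, and it brings a 40.9 kcal/mol barrier above the reactant at its lowest located minimum, in electronic energy at PBE0-D3(BJ)/def2-SVP//B3LYP-D3(BJ)/def2-SVP in the gas phase. Across the whole reaction it has a reaction energy that comes to 22.2 kcal/mol between the separate, relaxed molecules of the two sides, in electronic energy at PBE0-D3(BJ)/def2-SVP//B3LYP-D3(BJ)/def2-SVP in the gas phase. Set against B3LYP-D3(BJ)/def2-SVP, PBE0-D3(BJ)/def2-SVP//B3LYP-D3(BJ)/def2-SVP moves the barrier, counted from the reactant at its lowest located minimum, by 0.3 kcal/mol: the two values count as about the same; both barriers are in electronic energy in the gas phase.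

The last name changes the functional and the basis set at once, and with it comes a 44.4 kcal/mol barrier above the reactant at its lowest located minimum, in electronic energy at ωB97M-V/def2-TZVP//B3LYP-D3(BJ)/def2-SVP in the gas phase. For the whole reaction it gives a reaction energy that comes to 16.8 kcal/mol between the separate, relaxed molecules of the two sides, in electronic energy at ωB97M-V/def2-TZVP//B3LYP-D3(BJ)/def2-SVP in the gas phase. Set against B3LYP-D3(BJ)/def2-SVP, ωB97M-V/def2-TZVP//B3LYP-D3(BJ)/def2-SVP raises the barrier, counted from the reactant at its lowest located minimum, by 3.8 kcal/mol; both barriers are in electronic energy in the gas phase.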